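Let us start with what stands on the board: `c1csc([C:4]#[N+:5][O-:8])c1.Br[CH:2]=[CH2:7]>>Br[C@H:2]1[O:8][N:5]=[C:4](c2cccs2)[CH2:7]1`. C4 carries the thiophene ring and is joined to N5, which carries O8; N5 has the formal positive charge and O8 the formal negative one. In the second molecule, C2 carries the bromine atom and one hydrogen, and C7 is a methylene end. Two bonds form, C4-C7 and O8-C2, C4-N5 drops to a double bond, and C7-C2 drops to a single bond. The product holds a ring of five atoms, with the bromine atom on C2 and the thiophene ring on C4. The step drawn here, read from left to right, is a 1,3-dipolar cycloaddition of a nitrile oxide to an alkene.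

We take the saddle point and the minima on both sides as optimised at B3LYP-D3(BJ)/def2-SVP; every other level here is a single point on those structures. How high is the barrier at the level of the geometry? What does each other level give? And how far from the first value does each one stand?

Unless something else is named, barriers are counted from the separated molecules and given in electronic energy, in the gas phase, at B3LYP-D3(BJ)/def2-SVP. The calculation gives a barrier that comes to 9.6 kcal/mol above the separated molecules, in electronic energy at B3LYP-D3(BJ)/def2-SVP in the gas phase. Take away the dispersion term and we have a barrier that comes to 16.1 kcal/mol above the separated molecules, in electronic energy at B3LYP/def2-SVP//B3LYP-D3(BJ)/def2-SVP in the gas phase. Another functional brings a barrier that comes to 9.8 kcal/mol above the separated molecules, in electronic energy at PBE0-D3(BJ)/def2-SVP//B3LYP-D3(BJ)/def2-SVP in the gas phase. We keep that functional, change the basis set, and have a barrier that comes to 11.2 kcal/mol above the separated molecules, in electronic energy at PBE0-D3(BJ)/def2-TZVP//B3LYP-D3(BJ)/def2-SVP in the gas phase. A third functional, back on the first basis set, brings a barrier that comes to 13.8 kcal/mol above the separated molecules, in electronic energy at ωB97X-D/def2-SVP//B3LYP-D3(BJ)/def2-SVP in the gas phase. A fourth, on the second basis set, brings a barrier that comes to 13.9 kcal/mol above the separated molecules, in electronic energy at ωB97M-V/def2-TZVP//B3LYP-D3(BJ)/def2-SVP in the gas phase.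

Now the two ends of the step, in the same order of levels. We begin with a reaction energy of -47.0 kcal/mol between the separate, relaxed molecules of the two sides, in electronic energy at B3LYP-D3(BJ)/def2-SVP in the gas phase. Next on the board goes a reaction energy of -40.7 kcal/mol between the separate, relaxed molecules of the two sides, in electronic energy at B3LYP/def2-SVP//B3LYP-D3(BJ)/def2-SVP in the gas phase. Below it we write a reaction energy of -53.1 kcal/mol between the separate, relaxed molecules of the two sides, in electronic energy at PBE0-D3(BJ)/def2-SVP//B3LYP-D3(BJ)/def2-SVP in the gas phase. Then comes a reaction energy of -51.7 kcal/mol between the separate, relaxed molecules of the two sides, in electronic energy at PBE0-D3(BJ)/def2-TZVP//B3LYP-D3(BJ)/def2-SVP in the gas phase. The next line carries a reaction energy of -52.2 kcal/mol between the separate, relaxed molecules of the two sides, in electronic energy at ωB97X-D/def2-SVP//B3LYP-D3(BJ)/def2-SVP in the gas phase. The list closes with a reaction energy of -54.1 kcal/mol between the separate, relaxed molecules of the two sides, in electronic energy at ωB97M-V/def2-TZVP//B3LYP-D3(BJ)/def2-SVP in the gas phase.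

We return to the barriers and set each level beside the geometry's own. The dispersion term comes first: at B3LYP-D3(BJ)/def2-SVP, in electronic energy, the D3(BJ) dispersion term lowers the barrier, counted from the separated molecules, by 6.5 kcal/mol. Turning to the other functionals, in electronic energy in the gas phase, the change from B3LYP-D3(BJ)/def2-SVP to PBE0-D3(BJ)/def2-SVP//B3LYP-D3(BJ)/def2-SVP moves the barrier, counted from the separated molecules, by 0.2 kcal/mol: the two values count as about the same. Next, in electronic energy in the gas phase, the change from B3LYP-D3(BJ)/def2-SVP to PBE0-D3(BJ)/def2-TZVP//B3LYP-D3(BJ)/def2-SVP raises the barrier, counted from the separated molecules, by 1.6 kcal/mol. Then, in electronic energy in the gas phase, the change from B3LYP-D3(BJ)/def2-SVP to ωB97X-D/def2-SVP//B3LYP-D3(BJ)/def2-SVP raises the barrier, counted from the separated molecules, by 4.2 kcal/mol. Finally, in electronic energy in the gas phase, the change from B3LYP-D3(BJ)/def2-SVP to ωB97M-V/def2-TZVP//B3LYP-D3(BJ)/def2-SVP raises the barrier, counted from the separated molecules, by 4.3 kcal/mol.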